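I am looking at `CC(C)/[CH:3]=[S+:2]/[O-:5].C[CH:1]=[CH2:9]>>CC(C)[C@H:3]1[S:2][O:5][C@@H:1](C)[CH2:9]1`: which bonds change here, and how far does the barrier depend on the calculation behind it?

Two bonds have to be made, C3-C9 and O5-C1. Two drawn double bonds have to give way: C3-S2 drops to a single bond, and C9-C1 drops to a single bond. As drawn, from left to right, this step is a 1,3-dipolar cycloaddition of a sulfine (a thiocarbonyl oxide) to an alkene.

Now take the two partners in turn. In the sulfine, C3 bears an isopropyl group and one hydrogen, and a double bond joins it to S2. S2 carries a formal positive charge. O5, its singly bonded neighbour, carries a formal negative charge. The S2-O5 bond is drawn single on both sides of the arrow. The alkene partner is propene. C1 is its internal alkene carbon, bearing a methyl group and one hydrogen; C9 is the terminal methylene end, with two hydrogens.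

Notice how the ends pair up: the carbon of the sulfine joins the methylene end, C9, and the oxygen of the sulfine joins the methyl-bearing end, C1. At the saddle point the reacting atoms form a ring of five atoms, and the transition state is endo.

The product is a saturated ring of five atoms, with sulfur and oxygen as neighbours in it, and the formal charges are gone. S2 now bears C3 and O5. C3 has kept its isopropyl group and C1 its methyl group, each of these two carbons is a stereocentre with a drawn configuration, and C9 is a ring methylene.

Gas phase, electronic energies, barriers from the separated molecules; the geometries come from B3LYP-D3(BJ)/def2-SVP. 18.0 kcal/mol at M06-2X/def2-TZVP, 18.6 kcal/mol at ωB97M-V/def2-TZVP: this step's barrier moves by +0.6 kcal/mol between the two. The 423 steps of its class computed alike show +0.3 kcal/mol in the median for that change, eight of ten between -0.3 kcal/mol and +0.8 kcal/mol: this step lies inside that span. The class's median move, +0.3 kcal/mol, is small: what counts on a next step of this class computed alike is the allowance: the barrier at M06-2X/def2-TZVP with the median added came within 0.6 kcal/mol of the barrier at ωB97M-V/def2-TZVP in eight of ten or more of these steps. Tried on this step: 18.3 kcal/mol expected, 18.6 kcal/mol found at ωB97M-V/def2-TZVP: off by 0.3 kcal/mol, inside the allowance.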